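What does this step do to the ring and its silyl group, and how high is its barrier in two kinds of calculation?

Let us begin with the drawing: `Clc1ccc([C:5]2=[CH:7][C@H:9]([SiH3:4])[CH:3]=[CH:2]2)cc1>>Clc1ccc([C:5]2=[CH:2][C@@H:3]([SiH3:4])[CH:9]=[CH:7]2)cc1`. On the left, C9 carries the silyl group, through Si4, and one hydrogen. It is the one ring carbon with four single bonds. Its two ring neighbours are C7 and C3, and each of them bears one hydrogen. C7 is double-bonded to C5, and C5 carries the para-chlorophenyl group. C3 is double-bonded to C2, which bears one hydrogen. A single bond from C2 to C5 closes the five-membered carbon ring.

As drawn, from left to right, this step is a [1,5]-sigmatropic shift of a silyl group around a cyclopentadiene ring.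

Now take the bonds one at a time. The silyl group starts on C9 and ends on C3, the ring neighbour of C9: Si4-C9 breaks and Si4-C3 forms. The silyl group keeps its three hydrogens. Within the ring, C9-C7 rises to a double bond and C2-C5 rises to a double bond, while C3-C2 drops to a single bond and C5-C7 drops to a single bond. All five carbons stay in one ring, and C5 keeps the para-chlorophenyl group, whose chlorine and benzene ring take part in none of these changes. In the product, C3 is the carbon with four single bonds, bearing silicon and one hydrogen. The new ring double bonds are the two just named, and the configuration marks make this product the mirror image of the reactant.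

Both barriers are electronic energies in the gas phase, counted from the reactant at its lowest located minimum, on geometries from B3LYP-D3(BJ)/def2-SVP.

-0.1 kcal/mol: by so much this step's barrier moves from B3LYP-D3(BJ)/def2-SVP, 14.4 kcal/mol, to B3LYP-D3(BJ)/def2-TZVP, 14.3 kcal/mol.

Its class, 212 steps computed alike, has a median of -0.1 kcal/mol for that change, with eight of ten from -0.5 kcal/mol to +0.3 kcal/mol: this step lies inside that span.

A small median move, -0.1 kcal/mol: on a next step of this class computed alike allow for 0.4 kcal/mol around the barrier at B3LYP-D3(BJ)/def2-SVP with the median added: so near the sum came to the barrier at B3LYP-D3(BJ)/def2-TZVP in eight of ten or more of these steps.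

On this step itself 14.4 kcal/mol with the median added gives 14.3 kcal/mol, 0.0 kcal/mol from the 14.3 kcal/mol at B3LYP-D3(BJ)/def2-TZVP: within that allowance.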